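The question is how high the barrier is for the loss of carbon monoxide from `[O:1]=[C:3]1[CH2:9][CH:8]=[C:7](Cl)[CH2:4]1`, and how that number depends on the level of theory.

The ring of the reactant has five atoms. C3 carries the carbonyl oxygen O1 and stands between two methylene carbons, C4 and C9. Chlorine sits on C7, which is bonded to C4 and double-bonded to C8. The bonds C9-C3 and C4-C3 break, which releases C3 and O1 as `[C-]#[O+]` and leaves the four remaining carbons as the diene `[CH2:9]=[CH:8][C:7](=[CH2:4])Cl`. C9-C8 rises to a double bond and C7-C4 rises to a double bond, while C8-C7 drops to a single bond.

The forecaster reasoned that two carbon-carbon sigma bonds must be largely broken before the conjugation of the diene and the triple bond of carbon monoxide are established. The forecaster judged that the chlorine on C7 would stabilise the transition state only slightly. For the overall step, the forecaster argued that the extra bond order in carbon monoxide and the conjugation of the diene would only partly repay the two lost sigma bonds. It expected the extrusion to be endothermic in electronic energy.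

What follows is electronic energy at ωB97M-V/def2-TZVP on geometries from B3LYP-D3(BJ)/def2-SVP in the gas phase wherever nothing else is named, with each barrier counted from the reactant at its lowest located minimum. For this extrusion the calculation finds a barrier of 55.8 kcal/mol in electronic energy above the reactant at its lowest located minimum at ωB97M-V/def2-TZVP//B3LYP-D3(BJ)/def2-SVP in the gas phase. The blind forecast of 52.0 kcal/mol for the barrier in electronic energy above the reactant at its lowest located minimum at ωB97M-V/def2-TZVP//B3LYP-D3(BJ)/def2-SVP in the gas phase came out 3.8 kcal/mol too low.

Between the reactant and the two products lies a reaction energy in electronic energy between the separate, relaxed molecules of the two sides at ωB97M-V/def2-TZVP//B3LYP-D3(BJ)/def2-SVP in the gas phase that comes to 24.0 kcal/mol. The blind forecast of 14.0 kcal/mol for the reaction energy in electronic energy between the separate, relaxed molecules of the two sides at ωB97M-V/def2-TZVP//B3LYP-D3(BJ)/def2-SVP in the gas phase came out 10.0 kcal/mol too low.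

What remains is the level of theory. Keeping the structures of the saddle point and of the minima on both sides as B3LYP-D3(BJ)/def2-SVP gave them, the barrier in electronic energy above the reactant at its lowest located minimum in the gas phase is 53.4 kcal/mol at B3LYP-D3(BJ)/def2-SVP, 51.7 kcal/mol at B3LYP-D3(BJ)/6-31G(d), 55.1 kcal/mol at M06-2X/6-31G(d) and 55.8 kcal/mol at ωB97M-V/def2-TZVP. Set against B3LYP-D3(BJ)/def2-SVP, B3LYP-D3(BJ)/6-31G(d)//B3LYP-D3(BJ)/def2-SVP lowers the barrier, counted from the reactant at its lowest located minimum, by 1.7 kcal/mol, both in electronic energy in the gas phase. In the same comparison, set against B3LYP-D3(BJ)/def2-SVP, M06-2X/6-31G(d)//B3LYP-D3(BJ)/def2-SVP raises the barrier, counted from the reactant at its lowest located minimum, by 1.6 kcal/mol, both in electronic energy in the gas phase.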